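`C[C:9]#[N+:2][CH2-:3].C[C:4](CC#N)=[CH2:7]>>C[C:9]1=[N:2][CH2:3][CH2:7][C@@:4]1(C)CC#N`

`C[C:9]#[N+:2][CH2-:3].C[C:4](C1CCC1)=[CH2:7]>>C[C:9]1=[N:2][CH2:3][CH2:7][C@@:4]1(C)C1CCC1`

The two reactions shown share their class: either one, taken from left to right as drawn, is a 1,3-dipolar cycloaddition of a nitrile ylide to an alkene.

The single change between the two reactions is the group on C4: a cyanomethyl group in the cyanomethyl member, a cyclobutyl group in the cyclobutyl member. The left-hand side of each reaction holds two molecules. One is the same in both members: the nitrile ylide, with a carbon-nitrogen triple bond at C9, a formal positive charge on N2 and a formal negative charge on C3. The other is an alkene with a double bond between C4 and its terminal methylene carbon C7; C4 bears a methyl group and the varied group. The right-hand side holds one molecule, a five-membered ring of C9, N2, C3, C7 and C4. In both members, C9-C4 and C3-C7 form. No connection between two atoms is gone. C4-C7 drops to a single bond, the carbon-nitrogen triple bond appears as a double bond, and the formal charges are gone. The varied group sits directly on C4, an atom whose bonds change, on both sides: on an alkene carbon on the left, on a ring carbon on the right. In the cyanomethyl member, a methylene carbon links C4 to the cyano group; in the cyclobutyl member, a carbon of the four-membered ring is bonded to C4.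

The four numbers rest on the structures optimised at B3LYP-D3(BJ)/def2-SVP; gas phase and electronic energy are common to the four reaction energies; both reaction energies are defined alike: the difference between the separate, relaxed molecules of the two sides, with the left-hand side subtracted; lower means more negative or less positive, and a lower member is named only where the two differ by more than 1.0 kcal/mol.

At B3LYP/def2-SVP the reaction energy of the cyanomethyl member is -61.9 kcal/mol and that of the cyclobutyl member -60.4 kcal/mol: a difference of 1.5 kcal/mol, and the cyanomethyl member lies lower.

Taken at B3LYP-D3(BJ)/def2-SVP, the reaction energy is -70.4 kcal/mol in the cyanomethyl member's case and -69.6 kcal/mol in the cyclobutyl member's; neither is named as the lower, since 0.8 kcal/mol is too close to call.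

The cyclobutyl member's reaction energy less the cyanomethyl member's equals the energy of an exchange on paper, in which the cyclobutyl member's reaction runs forwards and the cyanomethyl member's backwards.

The shifts from B3LYP/def2-SVP to B3LYP-D3(BJ)/def2-SVP are -8.5 kcal/mol (the cyanomethyl member) and -9.2 kcal/mol (the cyclobutyl member); with its sign, the difference is +1.5 kcal/mol before and +0.8 kcal/mol after the change, 0.7 kcal/mol apart.

The count for this class covers 328 pairs built from 315 reactions: a pair's difference changes by a median of 0.7 kcal/mol, against 7.4 kcal/mol for a reaction energy alone, both as sizes; in eight pairs out of ten the change is 1.3 kcal/mol or less; for the 192 pairs that can be ranked at B3LYP/def2-SVP, the ranking at B3LYP-D3(BJ)/def2-SVP is the same in 170, reversed in 2 and too close to call in 20; the pairs counted for the class include this pair.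

If a further pair from the class is to be judged, carry the difference at B3LYP/def2-SVP over unchanged; eight times out of ten the difference at B3LYP-D3(BJ)/def2-SVP lies within 1.3 kcal/mol of that; the lower member stays the lower in 170 of 192 pairs that can be ranked; one reaction energy alone shifts by 7.4 kcal/mol in the median, at least double the 0.7 kcal/mol of a difference; agreement between the two settings is counted; the accuracy of either level is a separate matter.

Carried over unchanged, this pair's difference would be off by 0.7 kcal/mol, within the 1.3 kcal/mol allowed; and a ranking is possible at B3LYP/def2-SVP (the cyanomethyl member lower) but not at B3LYP-D3(BJ)/def2-SVP.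

How often such an estimate holds was counted on some computed cases of the class; for further cases it may hold less often.

With the geometries unchanged, a better level, ωB97M-V/def2-TZVP, gives reaction energies of -77.3 kcal/mol for the cyanomethyl member and -76.6 kcal/mol for the cyclobutyl member.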